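Student: When you say "the barrier" of this step, which number do you mean, given that I keep seeing several?

Tutor: Begin with the bonds, and read them from the drawing: `C[Si](C)(C)[N:3]=[N+:9]=[N-:5].CNC(=O)[CH:4]=[CH2:1]>>CNC(=O)[C@@H:4]1[N:3]([Si](C)(C)C)[N:9]=[N:5][CH2:1]1`. Two bonds have to form, N3-C4 and N5-C1. C4-C1 drops to a single bond, and N3-N9 drops to a single bond. N3 is the azide nitrogen that carries the trimethylsilyl group, N5 is the terminal azide nitrogen, and N9 stands between them. C4 is the alkene carbon that bears the amide group, and C1 is the methylene end. In the product C4, N3, N9, N5 and C1 make a ring of five atoms, with the silyl group on N3 and the amide group on C4.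

The step drawn here, read from left to right, is a 1,3-dipolar cycloaddition of an azide to an alkene.

So what is open? How high does the path climb from the separated molecules to the saddle point? What becomes of that height when the energy method changes and the geometries stay put? And where does the step end, measured from its start?

In the calculation, the reacting atoms at the saddle point form a ring of five atoms, and the shape is s-trans: the carbonyl group on C4 has its oxygen on the side of its bond to C4 away from the double bond C4-C1.

Every barrier carries its convention with it, and for this step what follows is electronic energy at ωB97M-V/def2-TZVP on geometries from B3LYP-D3(BJ)/def2-SVP in the gas phase, with each barrier counted from the separated molecules, wherever nothing else is named. On those terms the step has an 18.6 kcal/mol barrier above the separated molecules, in electronic energy at ωB97M-V/def2-TZVP//B3LYP-D3(BJ)/def2-SVP in the gas phase.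

The several numbers you keep seeing belong to this same saddle point: with the saddle point and the minima on both sides kept as optimised at B3LYP-D3(BJ)/def2-SVP, the barrier in electronic energy above the separated molecules in the gas phase comes to 11.7 kcal/mol at B3LYP-D3(BJ)/def2-SVP, 17.0 kcal/mol at B3LYP-D3(BJ)/def2-TZVP, 14.5 kcal/mol at M06-2X/6-31G(d), 20.7 kcal/mol at M06-2X/def2-TZVP and 18.6 kcal/mol at ωB97M-V/def2-TZVP.

How far does each of the others sit from the level that produced the geometries? Taking them in turn, with B3LYP-D3(BJ)/def2-SVP as the reference, B3LYP-D3(BJ)/def2-TZVP//B3LYP-D3(BJ)/def2-SVP gives a barrier, counted from the separated molecules, that is 5.3 kcal/mol higher, in electronic energy in the gas phase. Next, with B3LYP-D3(BJ)/def2-SVP as the reference, M06-2X/6-31G(d)//B3LYP-D3(BJ)/def2-SVP gives a barrier, counted from the separated molecules, that is 2.8 kcal/mol higher, in electronic energy in the gas phase. And for the last of these comparisons, with B3LYP-D3(BJ)/def2-SVP as the reference, M06-2X/def2-TZVP//B3LYP-D3(BJ)/def2-SVP gives a barrier, counted from the separated molecules, that is 9.0 kcal/mol higher, in electronic energy in the gas phase.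

Where does the step lead?

The step has a -13.4 kcal/mol reaction energy between the minima at the two ends of the path, in electronic energy at B3LYP-D3(BJ)/def2-SVP in the gas phase.

It also has a -19.1 kcal/mol reaction energy between the minima at the two ends of the path, in electronic energy at ωB97M-V/def2-TZVP//B3LYP-D3(BJ)/def2-SVP in the gas phase.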